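`C/[CH:7]=[CH:3]/[CH2:9][O:2]/[CH:4]=[CH:1]/Cc1ccccc1`

The reactant carries a methyl group on C7 and a benzyl group on C1, and O2 joins the methylene carbon C9 to C4. The reaction as drawn is `C/[CH:7]=[CH:3]/[CH2:9][O:2]/[CH:4]=[CH:1]/Cc1ccccc1>>C[C@@H:7]([CH:3]=[CH2:9])[C@H:1](Cc1ccccc1)[CH:4]=[O:2]`. As drawn, from left to right, this step is a Claisen-type [3,3]-sigmatropic rearrangement of an allyl vinyl or allyl aryl ether, sulfide or amine. As drawn, C1-C7 forms and O2-C9 breaks. C4-O2 rises to a double bond, C9-C3 rises to a double bond, C1-C4 drops to a single bond and C3-C7 drops to a single bond. In the drawn product, C7 and C1 are neighbours that each keep their group, C4 is an aldehyde carbon, and C3 and C9 make up a terminal vinyl group. The reacting atoms form a ring of six atoms at the transition state, and its shape is a boat.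

From these structures one would expect a single cyclic shift through that ring, in one smooth stage with no intermediate. The forecaster reasoned that the strong carbonyl bond would make the step exothermic and pull the transition state toward a central position. The forecaster argued that developing carbonyl character would assist the breaking of O2-C9, while C1-C7 would still be long. O2-C9 should therefore change earlier than C1-C7. The forecaster expected the boat arrangement to cost somewhat in barrier height, and it expected the methyl and benzyl groups on the forming bond to raise the barrier slightly.

For the path itself, energies are given in electronic energy at B3LYP-D3(BJ)/def2-SVP in the gas phase and a barrier is counted from the minimum at the reactant end of the path, unless something else is named. The bond orders are of Wiberg's kind, in the IAO basis. Where does the transition state lie? The transition state is reached at 42% of the stretch of the path in which the bonds change. The bonds to read there are C1-C7 and O2-C9. 42% of the way along the stretch of the path in which the bonds change, the electronic energy at B3LYP-D3(BJ)/def2-SVP in the gas phase lies 29.8 kcal/mol above the minimum at the reactant end of the path; C1-C7 measures 2.47 Å (bond order 0.28), O2-C9 measures 2.07 Å (0.32). How high is the transition state? The calculation gives a barrier of 36.8 kcal/mol above the minimum at the reactant end of the path, in electronic energy at ωB97M-V/def2-TZVP//B3LYP-D3(BJ)/def2-SVP in the gas phase. Beside it stands a barrier of 29.8 kcal/mol above the minimum at the reactant end of the path, in electronic energy at B3LYP-D3(BJ)/def2-SVP in the gas phase. The blind forecast of 31.0 kcal/mol for the barrier in electronic energy above the minimum at the reactant end of the path at B3LYP-D3(BJ)/def2-SVP in the gas phase lies 1.2 kcal/mol over the calculated value and counts as a hit.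

At the transition state, O2-C9 is further along than C1-C7. The blind forecast that the transition state would be central holds: early or late is judged here by the bond orders: on average the two forming and breaking bonds have come 48% of their way at the transition state (early under 40%, late over 60%), which makes it central; the place on the way, in per cent of the stretch, is a second measure. Do C1-C7 and O2-C9 change together or one after the other? The blind forecast that O2-C9 would change before C1-C7 along the path holds: along the path C1-C7 lags behind O2-C9. In the computed profile of the two bonds, O2-C9 reaches half of its change at 31% of the stretch of the path in which the bonds change, and C1-C7 reaches half of its change at 59% of that stretch. On the form of the change, the blind forecast that the path would run in one stage holds: along the path the bonds change in one stage.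

Past the saddle point, the bonds to look at are again C1-C7 and O2-C9. 76% of the way along the stretch of the path in which the bonds change, the electronic energy at B3LYP-D3(BJ)/def2-SVP in the gas phase lies 20.5 kcal/mol above the minimum at the reactant end of the path; C1-C7 measures 2.05 Å (bond order 0.68), O2-C9 measures 2.42 Å (0.06). From the point at 76% of that stretch the energy has 32.5 kcal/mol yet to fall to the minimum at the product end of the path. The step has a -12.0 kcal/mol reaction energy between the minima at the two ends of the path, in electronic energy at B3LYP-D3(BJ)/def2-SVP in the gas phase.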